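`C=C(O)[N+:4](C)([O-:7])[CH3:8]`

Look first at what is drawn. In both reactants a nitrogen with a formal positive charge, N4, bears an oxide oxygen O7 with a formal negative charge, two methyl groups, and one further group. One of the methyl carbons is C8. Compare reactant and product and you see what must change: C8-N4 breaks and C8-O7 forms, and the product has a neutral nitrogen with a methoxy group on it. For the 1-hydroxyvinyl member the step is `C=C(O)[N+:4](C)([O-:7])[CH3:8]>>C=C(O)[N:4](C)[O:7][CH3:8]`, for the dihydroxymethyl member it is `C[N+:4](C(O)O)([O-:7])[CH3:8]>>C[N:4](C(O)O)[O:7][CH3:8]`.

What is varied? Only the remaining group on N4. It sits directly on an atom that gives up a bond, one atom away from O7 and from C8. In `C=C(O)[N+:4](C)([CH3:8])[O-:7]` the carbon attached to N4 is part of a double bond and carries one hydroxyl group. In `C[N+](C)([O-])C(O)O` that carbon is saturated and carries two hydroxyl groups.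

What would you guess from the drawings alone? The forecaster reasoned that the quaternary nitrogen of the reactant has no lone pair to share with either group. It expected the nitrogen at the transition state to be acquiring a lone pair, and it thought the double bond next to it could take up that developing density. The forecaster judged that the saturated carbon with its two oxygens would offer nothing of the kind and would only pull density away. It assumed that whatever the hydroxyl groups do for the oxide oxygen in the reactant should cancel between the two. The forecaster therefore expected the 1-hydroxyvinyl member to have the lower barrier, by a clear margin.

A word on conventions before any energy: unless something else is named, an energy here is an electronic energy at B3LYP-D3/TZVP in the gas phase, and a barrier is counted from the reactant as the data set optimised it on its own. The energies are the RGD1 data set's own, at B3LYP-D3/TZVP; the set assigned each saddle point to its reaction with a trained classifier and reports no path followed from any of them at a DFT level; bond orders and charges are ours, at B3LYP-D3(BJ)/def2-SVP on the data set's geometries. On which barrier is which, the blind forecast that the 1-hydroxyvinyl member would have the lower barrier holds: the barrier in electronic energy at B3LYP-D3/TZVP in the gas phase (above the reactant as the data set optimised it on its own) for the dihydroxymethyl member, 72.2 kcal/mol, is higher than that for the 1-hydroxyvinyl member, 56.0 kcal/mol. Put as one difference, the barrier in electronic energy at B3LYP-D3/TZVP in the gas phase (above the reactant as the data set optimised it on its own) of the 1-hydroxyvinyl member lies 16.2 kcal/mol below that of the dihydroxymethyl member. As for the size of that gap: the blind forecast of 4.0 kcal/mol for the gap by which the 1-hydroxyvinyl member would lie below the other, both barriers taken in electronic energy at B3LYP-D3/TZVP in the gas phase (above the reactant as the data set optimised it on its own), came out 12.2 kcal/mol too small.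

Now turn to the two saddle points. For what follows, the bond orders are of Wiberg's kind, in the IAO basis and the charges are IAO charges, at B3LYP-D3(BJ)/def2-SVP on the data set's geometries. Where does each one stand between its two sides? In the calculation the transition state is central in both members. Ask next about the two changing bonds and the atoms C8 and O7, and you find that the two members are about the same in the share of its change in bond order that C8-O7 has made, the share of its change in bond order that C8-N4 has made, the charge on C8 and the charge on O7, all at the transition state. The varied group stands on N4. What charge does that atom carry? Here the charge on N4 at the transition state of the 1-hydroxyvinyl member, 0.05 e, is more positive than that at the transition state of the dihydroxymethyl member, 0.02 e. What about the product side of each step? There the reaction energy in electronic energy at B3LYP-D3/TZVP in the gas phase (between the molecules of the two sides, each as the data set optimised it on its own) for the dihydroxymethyl member, -2.7 kcal/mol, is higher than that for the 1-hydroxyvinyl member, -16.7 kcal/mol.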